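The bonds to be made in `Fc1ccc([N:5]=[N+:2]=[N-:6])cc1.C[C:8]#[C:1]CO>>C[c:8]1[n:6][n:2][n:5](-c2ccc(F)cc2)[c:1]1CO` are N5-C1 and N6-C8; the drawn structures mark none as broken, and the two bonds that give up bond order are N2-N6 and C1-C8. The reactants are the azide `[N-:6]=[N+:2]=[N:5]c1ccc(F)cc1` and the alkyne `C[C:8]#[C:1]CO`, and the product is `C[c:8]1[n:6][n:2][n:5](-c2ccc(F)cc2)[c:1]1CO`. The step drawn here, read from left to right, is a 1,3-dipolar cycloaddition of an azide to an alkyne. The azide chain runs N5, N2, N6, and both of its links are drawn as double bonds. N5 is bonded to a benzene ring that carries fluorine para to that nitrogen. N2 bears the formal positive charge, and N6, the terminal atom of the chain, bears the formal negative charge and has no substituent. In the alkyne, C1 and C8 are joined by a triple bond. C8 bears a methyl group, and C1 bears a hydroxymethyl group, whose carbon stands directly on C1. The two ends of the alkyne carry different groups, so the drawn pairing of atoms can be read off with care: N5, the nitrogen with the aryl ring, goes to C1, the carbon with the hydroxymethyl group, and N6, the bare terminal nitrogen, goes to C8, the carbon with the methyl group. The product holds a five-membered ring of three nitrogens and two carbons. Read round that ring, the atoms stand in the order N5, N2, N6, C8, C1, and C1 closes back onto N5. C1 and C8 remain bonded to each other, now as neighbours in the ring and no longer as the ends of a triple bond. N2-N6 likewise remains a bond, now within the ring. The aryl group on N5 and the hydroxymethyl group on C1 stand on adjacent ring atoms, and the methyl group on C8 stands next to N6, which still carries no group. The formal charges of the azide are absent from the product as drawn. The fluorine, the hydroxyl group and the methyl group come through as they were, and all the atoms of both reactants end up in the one product molecule. Counted from the complex of the two partners, the energies are electronic, at B3LYP-D3(BJ)/def2-SVP in the gas phase; how far a bond has come is measured by the share made of its change in Wiberg bond order from end to end of the path. The step has a barrier of 22.1 kcal/mol and a reaction energy of -61.8 kcal/mol. The saddle point in numbers: N5-C1 2.26 Å (bond order 0.24) and N6-C8 2.12 Å (bond order 0.32). At the saddle point the two forming bonds have come 22% of their way on the mean; its class, 145 steps computed alike, has a median of 22%, with eight of ten from 21% to 24%: this step lies at that median. Up to a reaction energy of -66.6 kcal/mol, their median, these steps make up the more downhill half, with saddle points at a median of 21%; the other half at 22%: in this class the two halves do not part clearly; this step is of the less downhill half. Beside two other classes computed alike, from the most downhill on, each with its median reaction energy and the median of how far the bonds have come at its saddle points: this step's class, 145 steps: -66.6 kcal/mol, 22%; a transfer of two hydrogens from an amine borane to a carbonyl group, 97 steps: -15.3 kcal/mol, 38%; a Nazarov cyclisation, 34 steps: -2.8 kcal/mol, 45%.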